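The propyl member is `[CH3:3][OH:1].CCC/[N:2]=[CH:4]/c1ccccc1>>[CH2:3]=[O:1].CCC[NH:2][CH2:4]c1ccccc1`, and the oxazol-2-yl member is `[CH3:3][OH:1].c1ccc(/[CH:4]=[N:2]/c2ncco2)cc1>>[CH2:3]=[O:1].c1ccc([CH2:4][NH:2]c2ncco2)cc1`. Each of the two reactions drawn here, read from left to right, is an uncatalysed transfer of two hydrogens from an alcohol to an imine.

The single change between the two structures is the group on the imine nitrogen N2. The propyl member carries a straight chain of three carbons there, bound through its terminal methylene carbon. The oxazol-2-yl member carries a five-membered ring of three carbons, one nitrogen and one oxygen, bound through the ring carbon that stands between the ring nitrogen and the ring oxygen. In both members this group sits directly on a reacting atom, and it stays on N2 in the product. Everything else is common to the two members. The alcohol is methanol, with C3 bearing H3 and O1 bearing H1. The imine has a double bond between C4 and N2, and C4 carries one hydrogen and a phenyl ring. H3 passes from carbon to carbon: H3-C3 breaks and H3-C4 forms. H1 passes from oxygen to nitrogen: O1-H1 breaks and H1-N2 forms. C3-O1 rises to a double bond, and C4-N2 drops to a single bond. The products are formaldehyde and a secondary amine. On N2 of this amine stand H1, the varied group and a benzyl group built from C4 and the phenyl ring.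

Which barrier is the lower is said only for gaps over 1.0 kcal/mol; a barrier means, for both members, the height above the separated molecules; the energies at both levels rest on the geometries optimised at B3LYP-D3(BJ)/def2-SVP; electronic energy and the gas phase apply to every barrier here. At B3LYP-D3(BJ)/def2-SVP, the propyl member has a barrier of 20.5 kcal/mol and the oxazol-2-yl member one of 22.4 kcal/mol; between the two lies a gap of 1.9 kcal/mol, the propyl member being the lower. The propyl member comes to a barrier of 30.8 kcal/mol at ωB97M-V/def2-TZVP, the oxazol-2-yl member to one of 30.7 kcal/mol: 0.1 kcal/mol apart, and so too close to call. The change from B3LYP-D3(BJ)/def2-SVP to ωB97M-V/def2-TZVP moves the propyl member's barrier by +10.3 kcal/mol and the oxazol-2-yl member's by +8.3 kcal/mol; taken as the oxazol-2-yl member's barrier less the propyl member's, the gap is +1.9 kcal/mol at B3LYP-D3(BJ)/def2-SVP and -0.1 kcal/mol at ωB97M-V/def2-TZVP, a move of 2.0 kcal/mol. Taking the counted pairs of the class together, 166 pairs of 154 reactions, a single barrier moves by a median of 10.8 kcal/mol, the gap of a pair by a median of 0.4 kcal/mol, signs left aside; eight of ten gaps stay within 0.7 kcal/mol; the order that is called at B3LYP-D3(BJ)/def2-SVP, in 95 pairs, stands at ωB97M-V/def2-TZVP in 77, is turned round in none and is too close to call in 18; this pair is among those counted. As for a further pair of this class, what the gap is at B3LYP-D3(BJ)/def2-SVP serves as the estimate at ωB97M-V/def2-TZVP, and eight of ten stay within 0.7 kcal/mol of that; the barriers themselves move at least twice as far: 10.8 kcal/mol in the median against 0.4 kcal/mol; the 0.7 kcal/mol comes from the spread of the gaps' moves and says nothing of the error of either level. Here the gap moves by 2.0 kcal/mol, which is beyond the allowance of 0.7 kcal/mol; the propyl member has the lower barrier at B3LYP-D3(BJ)/def2-SVP; at ωB97M-V/def2-TZVP the two are too close to call.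

How often such an estimate holds was counted on some computed cases of the class; for further cases it may hold less often.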